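`C1CC1[N+:9](=[CH2:1])[O-:5].CO[C:6]#[CH:7]`

Two bonds have to be made, C1-C6 and O5-C7, and none is drawn as breaking, in the reaction `C1CC1[N+:9](=[CH2:1])[O-:5].CO[C:6]#[CH:7]>>CO[C:6]1=[CH:7][O:5][N:9](C2CC2)[CH2:1]1`. The step drawn here, read from left to right, is a 1,3-dipolar cycloaddition of a nitrone to an alkyne. The nitrone is a small molecule with a methylene end: C1 carries two hydrogens and is double-bonded to N9. N9 bears a positive charge and a cyclopropyl group, and O5, attached to N9, bears a negative charge. The alkyne is methoxyacetylene, a terminal alkyne with a triple bond between C6 and C7. C7 carries one hydrogen, and C6 carries the methoxy group through its oxygen. The product is a single neutral molecule with a five-membered ring of C1, C6, C7, O5 and N9. On the product side, C1-C6 joins the methylene end of the nitrone to the methoxy-bearing alkyne carbon, and O5-C7 joins the nitrone oxygen to the alkyne carbon that has the hydrogen. C1-N9 drops to a single bond, and C1 is now a ring methylene between N9 and C6. C6-C7 is a double bond on the product side, lying in the ring, with the methoxy group at one end and O5 at the other. The drawing puts no charge on N9 or O5 in the product. Electronic energies in the gas phase are used throughout; by reaction energy is meant the difference between the separate, relaxed molecules of the two sides; the geometries come from B3LYP-D3(BJ)/def2-SVP and stay the same at both levels. This step's reaction energy is -53.4 kcal/mol at B3LYP-D3(BJ)/def2-SVP and -47.2 kcal/mol at B3LYP-D3(BJ)/def2-TZVP: the reaction energy shifts by +6.2 kcal/mol. For this class (416 counted steps), the same change of level shifts the reaction energy by +7.6 kcal/mol in the median, by +6.4 kcal/mol to +8.9 kcal/mol in eight of ten; this step, one of those counted, lies under that span. For a further step in this class, add 7.6 kcal/mol to its reaction energy at B3LYP-D3(BJ)/def2-SVP to estimate the one at B3LYP-D3(BJ)/def2-TZVP; the margin is 1.3 kcal/mol (how far the span above reaches from its median); the margin tells how well the one level can stand in for the other in this class, not how accurate either is. Applied to this step, the rule turns -53.4 kcal/mol into -45.8 kcal/mol (plus 7.6 kcal/mol), where B3LYP-D3(BJ)/def2-TZVP gives -47.2 kcal/mol, a gap of 1.4 kcal/mol, outside the margin.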